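`[Cl:1][C:7][Cl:9].C[SiH3:5]`

Two bonds have to be made, C7-Si5 and C7-H5, and one has to be broken, Si5-H5, to get across `[Cl:1][C:7][Cl:9].C[SiH3:5]>>C[SiH2:5][C@@H:7]([Cl:1])[Cl:9]`. The step drawn here, read from left to right, is an insertion of a singlet carbene into the Si-H bond of a hydrosilane. Left side, two molecules. The carbene is dichlorocarbene, `[Cl:1][C:7][Cl:9]`, with both chlorines, Cl1 and Cl9, on C7. The silane is methylsilane, `C[SiH3:5]`, with three hydrogens on Si5; H5 is the one that moves. Right side, one molecule, `C[SiH2:5][C@@H:7]([Cl:1])[Cl:9]`. Note for later: both new bonds end at C7, which has two bonds in the carbene and four in the product. H5 is the atom that Si5 gives up, and C7 takes its place on Si5. The product is a silane again, now with a dichloromethyl group on Si5. None of the three species carries a formal charge. Both reaction energies are differences between the separate, relaxed molecules of the two sides, product side less reactant side; the class is one in which two molecules become one; the geometries, the harmonic frequencies and the energies all come from one level, B3LYP-D3(BJ)/def2-SVP in the gas phase; free energies are for ideal gases at 298.15 K, each species at 1 atm. This step's reaction energy: -81.9 kcal/mol in electronic energy, -66.3 kcal/mol in free energy; the correction is +15.6 kcal/mol. By itself the entropy term is +11.2 kcal/mol: of two molecules' translation and rotation only one molecule's is left in the product; zero-point energy and thermal enthalpy make up the other +4.4 kcal/mol of the correction. Whatever the class, over 22,021 computed steps in which two molecules become one, the largest with 28 non-hydrogen atoms, around a median of +18.1 kcal/mol, four in five of the corrections lie from +16.1 kcal/mol to +19.7 kcal/mol; where no class is known, add 18.1 kcal/mol to the electronic reaction energy and keep a margin of 2.0 kcal/mol. The margin is too narrow for some kinds of joining, though, whose correction is only about 15 kcal/mol. For the 39 steps counted in this class alone the correction has a median of +16.8 kcal/mol and spans +15.1 kcal/mol to +18.3 kcal/mol in four cases of five; the step told here stands inside that range. Knowing the class sharpens the estimate: add 16.8 kcal/mol to the electronic reaction energy of a further step to reach the one in free energy, margin 1.7 kcal/mol, that range's farthest reach from its median; the margins told here describe the correction's spread, not the reaction energy's accuracy. Here the rule by the count of molecules yields -63.8 kcal/mol and the calculation -66.3 kcal/mol: a gap of 2.5 kcal/mol, outside that rule's margin of 2.0 kcal/mol. The class's rule, worked likewise: -81.9 kcal/mol plus 16.8 kcal/mol gives -65.1 kcal/mol, 1.2 kcal/mol from the computed -66.3 kcal/mol, inside the class's margin of 1.7 kcal/mol; of the two the class's rule lands nearer.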